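Which bonds have to be made and broken in `CO[C:3](=[CH2:4])[CH-:8][N+:1]#[C:5]c1ccc(Br)cc1>>CO[C:3]1=[CH:8][N:1]=[C:5](c2ccc(Br)cc2)[CH2:4]1`? One bond is new: C5-C4 forms, joining the carbon that carries the bromophenyl group to the methylene end at C4. None is drawn as breaking. Drawn bonds change as well: C3-C4 drops to a single bond, C8-C3 rises to a double bond, and C5-N1 is drawn triple on the left and double on the right. On the left, C8 carries a formal negative charge and N1 a formal positive one. The methoxy group stays on C3. The product is neutral and holds a five-membered ring.

As drawn, from left to right, this step is a 1,5-electrocyclisation of a C-vinyl nitrile ylide.

What has to be known? How high is the saddle point above the open-chain reactant? Does that height stay put when the kind of energy changes? From which zero is it counted? And where does the step lead?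

What follows is electronic energy at ωB97M-V/def2-TZVP on geometries from B3LYP-D3(BJ)/def2-SVP in the gas phase, with each barrier counted from the reactant at its lowest located minimum, wherever nothing else is named. On that footing, the ring closure needs a barrier of 11.2 kcal/mol at ωB97M-V/def2-TZVP//B3LYP-D3(BJ)/def2-SVP in the gas phase, in electronic energy, above the reactant at its lowest located minimum.

What becomes of that height, one correction at a time? The calculation has a barrier of 10.9 kcal/mol at ωB97M-V/def2-TZVP//B3LYP-D3(BJ)/def2-SVP in the gas phase, in electronic energy with zero-point energy, above the reactant at its lowest located minimum. Put as a shift, the barrier, counted from the reactant at its lowest located minimum, moves by 0.3 kcal/mol when electronic energy with zero-point energy takes the place of electronic energy at B3LYP-D3(BJ)/def2-SVP in the gas phase: the two values count as about the same.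

Is enthalpy any different? The step shows a barrier of 10.3 kcal/mol at ωB97M-V/def2-TZVP//B3LYP-D3(BJ)/def2-SVP in the gas phase, in enthalpy, above the reactant at its lowest located minimum. As a shift, the barrier, counted from the reactant at its lowest located minimum, moves by 0.9 kcal/mol when enthalpy takes the place of electronic energy at B3LYP-D3(BJ)/def2-SVP in the gas phase: the two values count as about the same.

Free energy is the next demand. The harmonic treatment returns a barrier of 12.5 kcal/mol at ωB97M-V/def2-TZVP//B3LYP-D3(BJ)/def2-SVP in the gas phase, in free energy (harmonic, 1 atm), above the reactant at its lowest located minimum. Seen as a shift, the barrier, counted from the reactant at its lowest located minimum, rises by 1.3 kcal/mol when free energy (harmonic, 1 atm) takes the place of electronic energy at B3LYP-D3(BJ)/def2-SVP in the gas phase. Does the standard state count for anything here? With the other standard state, the step shows a barrier of 12.5 kcal/mol at ωB97M-V/def2-TZVP//B3LYP-D3(BJ)/def2-SVP in the gas phase, in free energy (harmonic, 1 M), above the reactant at its lowest located minimum.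

The soft vibrations still need checking. The treatment of low modes after Grimme gives each vibration an entropy between that of a harmonic oscillator and that of a free rotor, nearer the rotor the softer the vibration, while zero-point energy and enthalpy stay harmonic. Treated this way, the ring closure needs a barrier of 11.8 kcal/mol at ωB97M-V/def2-TZVP//B3LYP-D3(BJ)/def2-SVP in the gas phase, in free energy (low modes after Grimme, 1 atm), above the reactant at its lowest located minimum. The other standard state brings a barrier of 11.8 kcal/mol at ωB97M-V/def2-TZVP//B3LYP-D3(BJ)/def2-SVP in the gas phase, in free energy (low modes after Grimme, 1 M), above the reactant at its lowest located minimum. As a shift, the barrier, counted from the reactant at its lowest located minimum, moves by 0.6 kcal/mol when free energy (low modes after Grimme, 1 atm) takes the place of electronic energy at B3LYP-D3(BJ)/def2-SVP in the gas phase: the two values count as about the same.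

From where is the climb counted? One molecule stands on the left, so no complex of two partners has to be weighed. What of the minimum at the reactant end of the path? That zero yields a barrier of 11.2 kcal/mol at ωB97M-V/def2-TZVP//B3LYP-D3(BJ)/def2-SVP in the gas phase, in electronic energy, above the minimum at the reactant end of the path.

Where does the step lead? The ring closure has a -39.5 kcal/mol reaction energy at B3LYP-D3(BJ)/def2-SVP in the gas phase, in electronic energy, between the minima at the two ends of the path. It has a -45.4 kcal/mol reaction energy at ωB97M-V/def2-TZVP//B3LYP-D3(BJ)/def2-SVP in the gas phase, in electronic energy, between the minima at the two ends of the path.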